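In `C[C:2](N)([CH:1]=O)[CH2:6][NH2:8]>>C[C:2](N)=[CH2:6].O=[CH:1][NH2:8]`, the carbon C2 is a quaternary centre: it bears a methyl group and an amino group, and its two remaining bonds run to the formyl carbon C1 and to the methylene carbon C6, which carries the amino nitrogen N8. A class here gathers steps in which the same bonds change; in this step a carbon-nitrogen bond forms, a carbon-carbon bond breaks, a carbon-nitrogen bond breaks and a carbon-carbon single bond becomes a double bond; its fellow members are steps that start from one molecule, from two public data sets, recomputed here. The class takes in which changing bonds share an atom and leaves out all else in a structure; in size the members go up to 10 non-hydrogen atoms. The reactant `C[C:2](N)([CH:1]=O)[CH2:6][NH2:8]` is an open-chain amino aldehyde with two amino groups, and N8 of the group on C6 is the nitrogen that takes part in the bond changes. C1 holds one hydrogen and a doubly bonded oxygen, while C6 and N8 hold two hydrogens each. Two bonds break, C2-C1 and C6-N8, and one new bond forms, N8-C1, between the nitrogen and the formyl carbon. C2-C6 rises to a double bond. At the saddle point the reacting atoms C1, C2, C6 and N8 form a ring of four atoms. One molecule gives two: `[CH2:6]=[C:2](C)N` is an enamine, with C2 now bearing the methyl group, the amino group and a double bond to the methylene end C6, and `[NH2:8][CH:1]=O` is formamide, in which C1 now bears N8 in place of C2. Geometries from B3LYP-D3(BJ)/def2-SVP; on them electronic energies in the gas phase, barriers from the minimum at the reactant end of the path. This step's barrier reads 63.9 kcal/mol at M06-2X/def2-TZVP and 63.5 kcal/mol at ωB97M-V/def2-TZVP, a move by -0.4 kcal/mol. Eight of ten of the 419 steps of its class computed alike show a move between -1.2 kcal/mol and +1.2 kcal/mol, with a median of +0.1 kcal/mol: this step lies inside that span. In the median the class hardly moves, by +0.1 kcal/mol: what matters is the allowance; take the barrier at M06-2X/def2-TZVP of a next step computed alike and add the median of its class; the barrier at ωB97M-V/def2-TZVP should lie within 1.3 kcal/mol of that: it held in eight of ten or more of these steps. Taken as it is, this step's barrier at M06-2X/def2-TZVP misses the one at ωB97M-V/def2-TZVP by 0.4 kcal/mol; with the median added the sum reads 64.0 kcal/mol and misses by 0.5 kcal/mol: within the allowance; for this one step adding the median widens the miss. This step is one of the 419 steps counted.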